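In `CO[C:2](=O)[CH:8]=[O:5]>>CO[C:2](=O)[O+:5]=[CH-:8]`, one bond has to be made, C2-O5, and one has to be broken, C2-C8. The steps classed with this one are steps that start from one molecule, taken from two public data sets and computed anew; they share one pattern of bonds with it: a carbon-oxygen bond forms and a carbon-carbon bond breaks. Of a structure only the changing bonds, and which of them have an atom in common, decide on membership; 9 non-hydrogen atoms is the largest member's size.

What is the starting molecule? It is methyl glyoxylate, with two carbonyl carbons bonded directly to each other. C2 is the ester carbon: it bears a doubly bonded oxygen, the methoxy oxygen and C8. C8 is the aldehyde carbon: it bears one hydrogen, a double bond to O5, and C2.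

How do the reacting atoms lie to one another? They form a chain: C2 is joined to C8, and C8 to O5. The bond to be made and the bond to be broken have C2 in common, and O5 stands two bonds away from C2 in the reactant. At the saddle point the reacting atoms form a ring of three atoms.

What is new in the product? The ester carbon C2 now stands on O5, which bears two carbons and a positive formal charge. C8 has O5 as its one heavy neighbour and bears its hydrogen and a negative formal charge.

The geometries come from B3LYP-D3(BJ)/def2-SVP; the barriers, electronic energies in the gas phase, count from the minimum at the reactant end of the path.

This step's barrier is 78.3 kcal/mol at B3LYP-D3(BJ)/def2-SVP and 76.0 kcal/mol at ωB97M-V/def2-TZVP: it moves by -2.3 kcal/mol. Among the 46 steps of its class computed alike the median move is -2.4 kcal/mol; between -3.9 kcal/mol and -0.3 kcal/mol lie eight of ten: this step lies inside that span. What carries over to a next step computed alike is the barrier at B3LYP-D3(BJ)/def2-SVP plus the class's median, with an allowance of 2.1 kcal/mol, as an estimate of the barrier at ωB97M-V/def2-TZVP: of the steps counted, eight of ten or more bear that out. This step's own barriers, 78.3 kcal/mol at B3LYP-D3(BJ)/def2-SVP and 76.0 kcal/mol at ωB97M-V/def2-TZVP, differ by 2.3 kcal/mol; with the median added the sum reads 75.9 kcal/mol and misses by 0.1 kcal/mol: within the allowance. The 46 steps counted include this step.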